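What does the step `COC(=O)C[N:7]=[N+:9]=[N-:8].FC(F)C[C:3]#[CH:1]>>COC(=O)C[n:7]1[n:9][n:8][cH:1][c:3]1CC(F)F` make of its two molecules, and what correction belongs to its reaction energy? The azide `COC(=O)C[N:7]=[N+:9]=[N-:8]` carries a methylene group on N7, and that methylene group bears a methyl ester; N9 has the formal positive charge, while N8 has the formal negative charge and no substituent. The alkyne `[CH:1]#[C:3]CC(F)F` is terminal: C1 bears a hydrogen, and C3 bears a methylene group with a difluoromethyl group on it. The step drawn here, read from left to right, is a 1,3-dipolar cycloaddition of an azide to an alkyne. The product `COC(=O)C[n:7]1[n:9][n:8][cH:1][c:3]1CC(F)F` is one molecule, and its five-membered ring holds three nitrogen atoms and two carbon atoms. Two bonds form, N7-C3 and N8-C1. The new bond N7-C3 joins the azide nitrogen that bears the ester-carrying methylene group to the alkyne carbon that bears the fluorinated side chain. The new bond N8-C1 joins the unsubstituted end of the azide to the hydrogen-bearing end of the alkyne. The ester-carrying chain and the fluorinated chain stand on neighbouring ring atoms of the product. Gone on the product side are the triple bond C3-C1, which is a ring bond there, and the formal charges on N9 and N8. N7-N9 and N9-N8, double bonds in the azide as drawn, are ring bonds of the product. The class is one in which two molecules become one; a reaction energy here is the product side's energy less the reactant side's, taken between the separate, relaxed molecules of the two sides; energies, geometries and harmonic frequencies alike come from B3LYP-D3(BJ)/def2-SVP, gas phase; each species counts as an ideal gas at 1 atm, 298.15 K. The electronic reaction energy of this step, -78.0 kcal/mol, becomes -59.0 kcal/mol in free energy: the correction amounts to +19.0 kcal/mol. +15.0 kcal/mol is the entropy term by itself: two freely moving molecules have become one, which trades translation and rotation for vibration; the rest of the correction, +4.0 kcal/mol, is zero-point energy and thermal enthalpy. For the 22,021 computed steps of whatever class in which two molecules become one, the largest with 28 non-hydrogen atoms, the median of the corrections is +18.1 kcal/mol and four in five fall between +16.1 kcal/mol and +19.7 kcal/mol; without a class to go by, the estimate is the electronic reaction energy plus 18.1 kcal/mol, give or take 2.0 kcal/mol. The margin is too narrow for some kinds of joining, though, whose correction is only about 15 kcal/mol. In this class by itself 427 steps are counted: a median correction of +18.3 kcal/mol, with four in five from +16.9 kcal/mol to +19.8 kcal/mol; this step's own correction lies inside that range. To estimate the reaction energy in free energy of a further step of this class, add 18.3 kcal/mol to its electronic reaction energy and allow 1.5 kcal/mol, that range's farthest reach from its median; a margin here is on the correction alone, not on the reaction energy's own accuracy. On this step the coarser rule gives -59.9 kcal/mol against -59.0 kcal/mol computed: 0.9 kcal/mol apart, inside the coarser rule's margin of 2.0 kcal/mol. The class's rule yields -78.0 kcal/mol plus 18.3 kcal/mol, that is -59.7 kcal/mol, and leaves 0.7 kcal/mol to the computed -59.0 kcal/mol: inside the class's margin of 1.5 kcal/mol; of the two the class's rule lands nearer.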